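`C[C:5](=[O:6])[C:8](c1ccccn1)=[C:1]=[O:9].C[CH:3]=[O:10]>>C[C:5]1=[C:8](c2ccccn2)[C:1](=[O:9])[O:10][C@H:3](C)[O:6]1`

`C[C:5](=[O:6])[C:8](c1ccco1)=[C:1]=[O:9].C[CH:3]=[O:10]>>C[C:5]1=[C:8](c2ccco2)[C:1](=[O:9])[O:10][C@H:3](C)[O:6]1`

As drawn, from left to right, either reaction is a [4+2] cycloaddition of an alpha-oxoketene with a carbonyl compound to a 1,3-dioxin-4-one.

Both reactions share one partner and one reacting skeleton. The partner is acetaldehyde, whose carbonyl carbon C3 is double-bonded to O10. The other molecule is an alpha-oxoketene: C8 is joined on one side to the ketene carbon C1, which carries O9, and on the other to the acetyl carbon C5, which carries O6 and a methyl group. Two bonds form in each reaction, O6-C3 and C1-O10, and no bond breaks as drawn. C5-C8 rises to a double bond, while O6-C5, C8-C1 and C3-O10 each drop to a single bond. The one group that is changed sits directly on C8, an atom that takes part in neither new bond but lies next to C1, which does. In the 2-pyridyl member this group is a six-membered ring with one nitrogen, in the 2-furyl member a five-membered ring with one oxygen; in each, that heteroatom stands next to the ring carbon that links the group to the rest of the molecule. Each product contains a new six-membered ring with two oxygen atoms in it. Its atoms run O6, C5, C8, C1, O10, C3 and back to O6; C1 carries O9 as a carbonyl oxygen, C5 and C3 each bear a methyl group, and C8 bears the changed group.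

The two barriers have the same kind of zero: the separated molecules; the geometries come from B3LYP-D3(BJ)/def2-SVP for both levels; gaps of 1.0 kcal/mol or less are left uncalled; every barrier below is an electronic energy in the gas phase. At M06-2X/def2-TZVP, the 2-pyridyl member has a barrier of 8.7 kcal/mol and the 2-furyl member one of 6.7 kcal/mol: the 2-furyl member has the lower barrier, by 2.0 kcal/mol. At ωB97M-V/def2-TZVP one finds a barrier of 7.4 kcal/mol for the 2-pyridyl member and of 4.4 kcal/mol for the 2-furyl member; the 2-furyl member's is the lower by 3.0 kcal/mol. Going from M06-2X/def2-TZVP to ωB97M-V/def2-TZVP, the barrier of the 2-pyridyl member moves by -1.3 kcal/mol, that of the 2-furyl member by -2.3 kcal/mol; with its sign, as the 2-furyl member's barrier less the 2-pyridyl member's, the gap reads -2.0 kcal/mol and then -3.0 kcal/mol: a move of 1.0 kcal/mol. With 628 pairs of 377 reactions of this class counted, a single barrier moves by a median of 1.3 kcal/mol, the gap of a pair by a median of 0.3 kcal/mol, signs left aside; eight of ten gaps stay within 0.6 kcal/mol; 302 of the pairs have a gap that is called at M06-2X/def2-TZVP: at ωB97M-V/def2-TZVP the order is kept in 245 of these, turned round in none and too close to call in 57; the count takes in this pair too. With a further pair of the class in view, carry the gap over from M06-2X/def2-TZVP to ωB97M-V/def2-TZVP unchanged and allow 0.6 kcal/mol, which covers eight cases of ten; against a gap's 0.3 kcal/mol, a barrier's own median move is 1.3 kcal/mol: twice as much or more; what is counted is what the change of level does to a pair's gap, not the error of either level. With 1.0 kcal/mol, the move of this pair's gap lies beyond the allowance of 0.6 kcal/mol; the pair's order holds: the 2-furyl member has the lower barrier at M06-2X/def2-TZVP and at ωB97M-V/def2-TZVP.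

How often such an estimate holds was counted on some computed cases of the class; for further cases it may hold less often.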